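`O=[N+]([O-])c1ccc([C@@H:5]([O:8][CH:2]=[CH2:4])[CH:7]=[CH2:3])cc1`

What sits on the reacting atoms? C5 carries one hydrogen, a phenyl ring with a nitro group in the para position, the oxygen O8 and the vinyl carbon C7. O8 links C5 to C2, and C2 is double-bonded to the terminal methylene carbon C4. C7 is double-bonded to the terminal methylene carbon C3. The step as drawn is `O=[N+]([O-])c1ccc([C@@H:5]([O:8][CH:2]=[CH2:4])[CH:7]=[CH2:3])cc1>>O=[N+]([O-])c1ccc(/[CH:5]=[CH:7]/[CH2:3][CH2:4][CH:2]=[O:8])cc1`. As drawn, from left to right, this step is a Claisen-type [3,3]-sigmatropic rearrangement of an allyl vinyl or allyl aryl ether, sulfide or amine.

Which bonds change? C4-C3 forms and O8-C5 breaks. C2-O8 rises to a double bond, and so does C5-C7. C4-C2 drops to a single bond, and so does C7-C3. At the chair transition state the reacting atoms form a ring of six atoms.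

What should the energies look like from the structures alone? The forecaster pictured a somewhat polarized transition state with negative character on the oxygen and positive character on the allylic fragment. The forecaster reasoned that the nitro group should resist positive charge on C5 and raise the barrier slightly. It reasoned that the ring should still stabilise the forming double bond through conjugation. The forecaster judged that the barrier should lie somewhat below that of an unsubstituted aliphatic allyl vinyl ether. For the overall step, the forecaster reasoned that the aldehyde's carbon-oxygen double bond should be stronger than the enol ether's carbon-carbon pi bond. It reasoned that conjugation of the new alkene with the nitroaryl ring should push the step further downhill. The forecaster expected a clearly exothermic step.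

How high is the climb? Here the level is ωB97M-V/def2-TZVP//B3LYP-D3(BJ)/def2-SVP in the gas phase, energies are told in electronic energy and a barrier is measured from the reactant at its lowest located minimum, save where something else is named. The calculation reaches the chair saddle point with a barrier of 30.5 kcal/mol at ωB97M-V/def2-TZVP//B3LYP-D3(BJ)/def2-SVP in the gas phase, in electronic energy, above the reactant at its lowest located minimum. The blind forecast of 27.0 kcal/mol for the barrier in electronic energy above the reactant at its lowest located minimum at ωB97M-V/def2-TZVP//B3LYP-D3(BJ)/def2-SVP in the gas phase lies 3.5 kcal/mol under the calculated value.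

What does the kind of energy do to that figure? With zero-point energy the calculation has a barrier of 29.1 kcal/mol at ωB97M-V/def2-TZVP//B3LYP-D3(BJ)/def2-SVP in the gas phase, in electronic energy with zero-point energy, above the reactant at its lowest located minimum. Enthalpy gives a barrier of 28.8 kcal/mol at ωB97M-V/def2-TZVP//B3LYP-D3(BJ)/def2-SVP in the gas phase, in enthalpy, above the reactant at its lowest located minimum. Free energy brings a barrier of 29.6 kcal/mol at ωB97M-V/def2-TZVP//B3LYP-D3(BJ)/def2-SVP in the gas phase, in free energy (harmonic, 1 atm), above the reactant at its lowest located minimum. Changing the standard state brings a barrier of 29.6 kcal/mol at ωB97M-V/def2-TZVP//B3LYP-D3(BJ)/def2-SVP in the gas phase, in free energy (harmonic, 1 M), above the reactant at its lowest located minimum. The treatment of low modes after Grimme gives each vibration an entropy between that of a harmonic oscillator and that of a free rotor, closer to the rotor the softer the vibration, while zero-point energy and enthalpy stay harmonic. This treatment yields a barrier of 29.5 kcal/mol at ωB97M-V/def2-TZVP//B3LYP-D3(BJ)/def2-SVP in the gas phase, in free energy (low modes after Grimme, 1 atm), above the reactant at its lowest located minimum. Its counterpart for the other standard state is a barrier of 29.5 kcal/mol at ωB97M-V/def2-TZVP//B3LYP-D3(BJ)/def2-SVP in the gas phase, in free energy (low modes after Grimme, 1 M), above the reactant at its lowest located minimum.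

What does the level of theory do, on the same geometries? The barrier in electronic energy above the reactant at its lowest located minimum in the gas phase, always with the saddle point and the minima on both sides as optimised at B3LYP-D3(BJ)/def2-SVP, comes to 24.6 kcal/mol at B3LYP-D3(BJ)/def2-SVP, 25.6 kcal/mol at PBE0-D3(BJ)/def2-TZVP, 32.4 kcal/mol at ωB97X-D/def2-SVP, 30.1 kcal/mol at ωB97X-D/def2-TZVP and 30.5 kcal/mol at ωB97M-V/def2-TZVP. From B3LYP-D3(BJ)/def2-SVP to ωB97X-D/def2-SVP//B3LYP-D3(BJ)/def2-SVP the barrier, counted from the reactant at its lowest located minimum, rises by 7.8 kcal/mol; both barriers are in electronic energy in the gas phase. From B3LYP-D3(BJ)/def2-SVP to ωB97X-D/def2-TZVP//B3LYP-D3(BJ)/def2-SVP the barrier, counted from the reactant at its lowest located minimum, rises by 5.5 kcal/mol; both barriers are in electronic energy in the gas phase.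

Where does the step lead? The path has a -20.0 kcal/mol reaction energy at ωB97M-V/def2-TZVP//B3LYP-D3(BJ)/def2-SVP in the gas phase, in electronic energy, between the minima at the two ends of the path. The geometry's own level has a -21.6 kcal/mol reaction energy at B3LYP-D3(BJ)/def2-SVP in the gas phase, in electronic energy, between the minima at the two ends of the path. The calculation also has a -19.8 kcal/mol reaction energy at ωB97M-V/def2-TZVP//B3LYP-D3(BJ)/def2-SVP in the gas phase, in electronic energy, between the reactant and the product, each at its lowest located minimum. The blind forecast of -23.0 kcal/mol for the reaction energy in electronic energy between the reactant and the product, each at its lowest located minimum at ωB97M-V/def2-TZVP//B3LYP-D3(BJ)/def2-SVP in the gas phase lies 3.2 kcal/mol under the calculated value.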